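`FC(F)[C:11]1=[CH:5][CH2:8][CH:7]=[CH:1][CH2:4]1`

H8-H4 has to be made, and H8-C8 and C4-H4 have to be broken, in `FC(F)[C:11]1=[CH:5][CH2:8][CH:7]=[CH:1][CH2:4]1>>FC(F)[c:11]1[cH:5][cH:8][cH:7][cH:1][cH:4]1.[H][H]`. As drawn, from left to right, this step is a loss of dihydrogen from a cyclohexa-1,4-diene to an arene. The reactant is a six-membered carbon ring with two double bonds and one substituent, a difluoromethyl group. That group stands on C11, one end of the double bond C5-C11; the other double bond in the ring is C1-C7. The reacting carbons, C8 and C4, are methylene carbons and lie opposite one another in the ring. C8 has C5 and C7 as its ring neighbours, whereas C4 has C1 and the substituted C11. Each carries two hydrogens: H8 is one of the pair on C8, and H4 is one of the pair on C4. The product side holds two molecules. One is difluoromethylbenzene, in which C8 and C4 each carry one hydrogen. The other is dihydrogen, made up of H8 and H4. The geometries come from B3LYP-D3(BJ)/def2-SVP and stay the same at both levels; all energies are electronic energies in the gas phase; by reaction energy is meant the difference between the separate, relaxed molecules of the two sides. From B3LYP-D3(BJ)/def2-SVP to B3LYP-D3(BJ)/def2-TZVP this step's reaction energy goes from 0.7 kcal/mol to -0.9 kcal/mol: a shift of -1.6 kcal/mol; so the reaction energy changes sign with the level. Within the class, over 117 counted steps, shifts run from -2.1 kcal/mol to -1.6 kcal/mol in eight cases of ten, with a median of -1.9 kcal/mol; among those counted, this step lies at the upper end of that span. As to a further step of the class, the reaction energy at B3LYP-D3(BJ)/def2-TZVP is estimated as the one at B3LYP-D3(BJ)/def2-SVP less 1.9 kcal/mol, give or take 0.3 kcal/mol (how far the span above reaches from its median); the margin is on the shift between the two levels alone, not on how accurate either level is. This step by the rule: 0.7 kcal/mol less 1.9 kcal/mol comes to -1.2 kcal/mol; at B3LYP-D3(BJ)/def2-TZVP the calculation gives -0.9 kcal/mol; the difference, 0.3 kcal/mol, is inside the margin. On the same geometries the more reliable ωB97M-V/def2-TZVP gives this step a reaction energy of +3.5 kcal/mol. In electronic energy the step is therefore uphill, not downhill.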